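What becomes of each atom of this four-membered ring when it comes apart?

Start from the groups in the drawing, `O=[C:2]1[CH2:9][C@@H:8](c2ccoc2)[O:6]1>>O=[C:2]=[O:6].c1cc([CH:8]=[CH2:9])co1`. The step drawn here, read from left to right, is a loss of carbon dioxide from a beta-lactone ([2+2] cycloreversion to an alkene).

On the left stands one molecule, the lactone. Its ring is four-membered and holds C2, C9, C8 and O6. C2 is the carbonyl carbon, bonded to an oxygen outside the ring as well as to the ring oxygen O6, and its other ring partner is C9. C9 is a methylene group. C8 carries one hydrogen and a furan ring, joined through a furan carbon that is not next to the furan oxygen, and it is a stereocentre. On the right stand two molecules. One is carbon dioxide, whose carbon is C2 and whose two oxygens are O6 and the former carbonyl oxygen. The other is a furan with a vinyl group, in which C8 is the vinyl carbon on the ring and C9 is the methylene end. Two bonds are gone: C9-C2 breaks and C8-O6 breaks. No new pair of atoms is joined. C9-C8 rises to a double bond, and O6-C2 rises to a double bond. C8 is no longer a stereocentre on the right.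

The geometries come from B3LYP-D3(BJ)/def2-SVP and stay the same at both levels; the comparison is of electronic energies in the gas phase; a reaction energy is the difference between the separate, relaxed molecules of the two sides. This step's reaction energy reads -12.4 kcal/mol at B3LYP-D3(BJ)/def2-SVP and -10.4 kcal/mol at ωB97M-V/def2-TZVP; the shift is +2.0 kcal/mol. In this class, with 172 steps counted, shifts run from +0.3 kcal/mol to +1.7 kcal/mol in eight cases of ten, with a median of +1.2 kcal/mol; this step is among those counted and lies over that span. On a further step of the class, the estimate of the reaction energy at ωB97M-V/def2-TZVP is the value at B3LYP-D3(BJ)/def2-SVP plus 1.2 kcal/mol, usually to within 0.9 kcal/mol, that span's farthest reach from its median; that margin is on the change of level alone. On this step: -12.4 kcal/mol plus 1.2 kcal/mol gives -11.2 kcal/mol; the calculation at ωB97M-V/def2-TZVP has -10.4 kcal/mol; the difference, 0.8 kcal/mol, is inside the margin; a step beyond the span's end nearer the median can still lie inside the margin, which is the span's longer side.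

How often such an estimate holds was counted on some computed cases of the class; for further cases it may hold less often.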